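The question is how high the barrier of this step stands at each of three levels of theory, and how far each value lies from the value at the level where the geometries were found.

In the step as drawn, `FC(F)(F)/[CH:8]=[CH:3]/CCC/[CH:5]=[CH:2]/[CH:4]=[CH:9]/Cl>>FC(F)(F)[C@@H:8]1[C@H:3]2CCC[C@H:5]2[CH:2]=[CH:4][C@H:9]1Cl`, the trifluoromethyl group sits on C8 and the chlorine atom on C9. C8 shares a double bond with C3, and C3 is tied to C5 by a chain of three methylene groups. C5, C2, C4 and C9 make up a chain of two double bonds joined through C2-C4. Two bonds form, C5-C3 and C9-C8. C5-C2, C4-C9 and C3-C8 each drop to a single bond, and C2-C4 rises to a double bond. The product as drawn carries a six-membered ring fused to a five-membered ring. As drawn, from left to right, this step is an intramolecular Diels-Alder reaction.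

The saddle point, which has a cis ring fusion, and the minima on both sides were optimised at B3LYP-D3(BJ)/def2-SVP in the gas phase. Each other level is a single point on those geometries. How high is the barrier at the geometry's own level, and what do the single points give? The setting, unless another is named: electronic energy, B3LYP-D3(BJ)/def2-SVP, the gas phase, with a barrier measured from the reactant at its lowest located minimum. For this step the calculation finds a 22.9 kcal/mol barrier in electronic energy above the reactant at its lowest located minimum at B3LYP-D3(BJ)/def2-SVP in the gas phase. One single point gives a 31.6 kcal/mol barrier in electronic energy above the reactant at its lowest located minimum at B3LYP/6-31G(d)//B3LYP-D3(BJ)/def2-SVP in the gas phase. The other single point yields a 24.7 kcal/mol barrier in electronic energy above the reactant at its lowest located minimum at PBE0-D3(BJ)/def2-TZVP//B3LYP-D3(BJ)/def2-SVP in the gas phase.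

Now the reaction energies, in the same order of levels. The two ends of the step are separated by a -35.8 kcal/mol reaction energy in electronic energy between the reactant and the product, each at its lowest located minimum at B3LYP-D3(BJ)/def2-SVP in the gas phase. Next comes a -26.5 kcal/mol reaction energy in electronic energy between the reactant and the product, each at its lowest located minimum at B3LYP/6-31G(d)//B3LYP-D3(BJ)/def2-SVP in the gas phase. The remaining entry is a -37.6 kcal/mol reaction energy in electronic energy between the reactant and the product, each at its lowest located minimum at PBE0-D3(BJ)/def2-TZVP//B3LYP-D3(BJ)/def2-SVP in the gas phase.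

How large is the shift in the barrier at each single point? Going from B3LYP-D3(BJ)/def2-SVP to B3LYP/6-31G(d)//B3LYP-D3(BJ)/def2-SVP, in electronic energy in the gas phase, raises the barrier, counted from the reactant at its lowest located minimum, by 8.7 kcal/mol. For the remaining single point, going from B3LYP-D3(BJ)/def2-SVP to PBE0-D3(BJ)/def2-TZVP//B3LYP-D3(BJ)/def2-SVP, in electronic energy in the gas phase, raises the barrier, counted from the reactant at its lowest located minimum, by 1.8 kcal/mol.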